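Before trusting any barrier, look at what is drawn. In `Cl[c:4]1o[cH:2][cH:6][cH:8]1` the ring is five-membered, with the oxygen between C4 and C2; C4 bears the chlorine, while C2, C6 and C8 each carry a hydrogen. In `CN(C)C(=O)[CH:1]=[CH2:3]` the alkene carbon C1 is attached to the carbonyl carbon of the dimethylamide group, and C3 is a methylene end.

What has to change to reach `CN(C)C(=O)[C@H:1]1[C@:4]2(Cl)O[C@@H:2]([CH:6]=[CH:8]2)[CH2:3]1`? Two bonds form: C4-C1 is a new bond, and C2-C3 is a new bond. C4-C8 drops to a single bond, C6-C2 drops to a single bond, and C1-C3 drops to a single bond. C8-C6 rises to a double bond. In the product the chlorine-bearing C4 is thus joined to the amide-bearing C1.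

At the saddle point the reacting atoms form a ring of six atoms; its shape is endo, and the amide carbonyl group is s-cis to the reacting C1-C3 double bond. This saddle point and the minima on both sides were optimised at B3LYP-D3(BJ)/def2-SVP, and every other level is a single point on those geometries.

What must be fixed before any energy is quoted? The convention: energies are given in electronic energy at B3LYP-D3(BJ)/def2-SVP in the gas phase, unless something else is named, and a barrier is counted from the separated molecules.

How far does the barrier depend on the level named beside it? That is asked one level at a time, starting from the geometry's own. For one of the three other levels, in electronic energy in the gas phase, the change from B3LYP-D3(BJ)/def2-SVP to M06-2X/6-311+G(d,p)//B3LYP-D3(BJ)/def2-SVP raises the barrier, counted from the separated molecules, by 2.6 kcal/mol. With the other basis set under the same functional name, in electronic energy in the gas phase, the change from B3LYP-D3(BJ)/def2-SVP to M06-2X/def2-TZVP//B3LYP-D3(BJ)/def2-SVP raises the barrier, counted from the separated molecules, by 5.3 kcal/mol. For the remaining level, in electronic energy in the gas phase, the change from B3LYP-D3(BJ)/def2-SVP to PBE0-D3(BJ)/def2-TZVP//B3LYP-D3(BJ)/def2-SVP moves the barrier, counted from the separated molecules, by 0.5 kcal/mol, which counts as about the same.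

And which heights stand behind these shifts? Level by level, the barrier in electronic energy above the separated molecules in the gas phase, always with the saddle point and the minima on both sides as optimised at B3LYP-D3(BJ)/def2-SVP, comes to 11.4 kcal/mol at B3LYP-D3(BJ)/def2-SVP, 14.0 kcal/mol at M06-2X/6-311+G(d,p), 16.7 kcal/mol at M06-2X/def2-TZVP and 11.9 kcal/mol at PBE0-D3(BJ)/def2-TZVP.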